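`COc1ccccc1[C:7]1=[C:1](C#N)[C@H:8]2O[C@@H:4]1[CH:5]=[CH:3]2>>COc1ccccc1[C:7]#[C:1]C#N.o1[cH:8][cH:3][cH:5][cH:4]1`

`C[Si](C)(C)O[C:7]1=[C:1](C#N)[C@@H:8]2O[C@H:4]1[CH:5]=[CH:3]2>>C[Si](C)(C)O[C:7]#[C:1]C#N.o1[cH:8][cH:3][cH:5][cH:4]1`

As drawn, from left to right, either reaction is a retro-Diels-Alder loss of an alkyne from a 7-oxanorbornadiene to a furan.

What stays the same in the 2-methoxyphenyl member and the trimethylsiloxy member is the bicyclic core. Each reactant is a six-membered ring of carbon atoms spanned by a one-atom oxygen bridge, and the ring holds two carbon-carbon double bonds. The bridge joins the bridgehead atoms C8 and C4, each of which carries one hydrogen. One double bond, C3-C5, links two unsubstituted ring carbons, with C3 attached to C8 and C5 attached to C4. The other double bond, C7-C1, carries the substituents: C1 bears a cyano group in both members, and C7 bears the group that varies.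

In both reactions two bonds break, C8-C1 and C4-C7. C3-C5 drops to a single bond, while C8-C3 and C5-C4 each rise to a double bond. C7-C1 is drawn double in the reactant and triple in the product. The bridging oxygen stays bonded to C8 and C4.

The one change is the group on C7. In the 2-methoxyphenyl member, a benzene ring is attached to C7 through a ring carbon, and the neighbouring ring position carries a methoxy group. In the trimethylsiloxy member, an oxygen is attached to C7, and that oxygen carries a silicon with three methyl groups. In each member the group thus sits directly on a reacting atom, one end of the breaking bond C4-C7.

The products are furan, whose ring consists of the oxygen, C8, C3, C5 and C4, and an alkyne with the cyano group on C1 and the varied group on C7.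

Which barrier is the lower is said only for gaps over 1.0 kcal/mol; both members' barriers are counted from the reactant at its lowest located minimum; electronic energy and the gas phase hold for every barrier here; both levels are asked on one set of geometries, optimised at B3LYP-D3(BJ)/def2-SVP.

For the 2-methoxyphenyl member the barrier at M06-2X/def2-TZVP is 36.2 kcal/mol, for the trimethylsiloxy member it is 40.2 kcal/mol: the 2-methoxyphenyl member has the lower one, by 4.0 kcal/mol.

The barriers at ωB97M-V/def2-TZVP are 40.5 kcal/mol for the 2-methoxyphenyl member and 45.0 kcal/mol for the trimethylsiloxy member; the 2-methoxyphenyl member's is the lower by 4.5 kcal/mol.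

The barriers move by +4.3 kcal/mol for the 2-methoxyphenyl member and by +4.8 kcal/mol for the trimethylsiloxy member between M06-2X/def2-TZVP and ωB97M-V/def2-TZVP; the gap between the two, counted as the trimethylsiloxy member's barrier less the 2-methoxyphenyl member's, changes from +4.0 kcal/mol to +4.5 kcal/mol, by 0.5 kcal/mol.

Across 202 counted pairs of 157 reactions in this class, a gap moves by 0.2 kcal/mol in the median where a barrier moves by 3.9 kcal/mol (sizes alone), and by 0.4 kcal/mol or less in eight pairs of ten; of the 83 pairs whose gap is called at M06-2X/def2-TZVP, the order is kept at ωB97M-V/def2-TZVP by 77, turned round by none and too close to call for 6; the count holds this pair too.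

Where a further pair of the class comes in, carry the gap over from M06-2X/def2-TZVP to ωB97M-V/def2-TZVP unchanged and allow 0.4 kcal/mol, which covers eight cases of ten; a single barrier is another matter: its median move, 3.9 kcal/mol, is at least twice the gap's, 0.2 kcal/mol; these numbers leave aside how near either level comes to the truth.

The gap of this pair moves by 0.5 kcal/mol, which lies beyond the 0.4 kcal/mol of eight in ten; the order of the two holds, with the 2-methoxyphenyl member the lower at M06-2X/def2-TZVP as at ωB97M-V/def2-TZVP.

How often such an estimate holds was counted on some computed cases of the class; for further cases it may hold less often.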